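In the drawing `COC[C:8]#[N+:2][N-:3][C:9](C(C)(C)C)=[O:1]>>COC[c:8]1[n:2][n:3][c:9](C(C)(C)C)[o:1]1` a methoxymethyl group sits on C8 and a tert-butyl group sits on C9. C8 is triply bonded to N2, N2 bears a formal positive charge, N3 bears a formal negative charge, and C9 holds O1 by a double bond. The step drawn here, read from left to right, is a ring closure of an N-acyl nitrile imine to a 1,3,4-oxadiazole.

What has to happen, going by the drawing? The ring of the product has five atoms: two carbons, two nitrogens and one oxygen. C8-O1 forms, and that is the one new bond drawn. The atoms between its two ends have to rearrange their bonding as well: N3-C9 gains double-bond character, C9-O1 drops to a single bond, and C8-N2 goes from triple to double in the drawn ring.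

The drawing gives no distances and no timing, and a sceptic needs both. To follow the bonds, a convention is needed: bond orders are Wiberg bond orders in the IAO basis and charges are IAO charges, at B3LYP-D3(BJ)/def2-SVP.

How close are C8 and O1 at the saddle point? The calculation has a C8-O1 distance of 2.31 Å at the transition state, and the ring closes with a C8-O1 distance of 1.37 Å at the product end of the path. How much bond exists at that saddle point? The optimised structure has a C8-O1 bond order of 0.21 at the transition state. C8-O1 has made 16% of its change in bond order. This is an early transition state.

And the bonds of the chain, where do they stand at that same point? There the structure shows a C8-N2 bond order of 2.24 at the transition state, an N3-C9 bond order of 1.22 and a C9-O1 bond order of 1.63.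

Does charge move at the two ends of the new bond? For C8 the calculation has a charge of 0.04 e on C8 at the reactant end of the path and a charge of 0.14 e on C8 at the transition state. For O1 it has a charge of -0.48 e on O1 at the reactant end of the path and a charge of -0.46 e on O1 at the transition state.

Does anything interrupt the way from the open chain to the ring? The path has a single stage.

Two questions remain: how high is the climb, and where does it end? Energies need their own convention: here the level is ωB97M-V/def2-TZVP//B3LYP-D3(BJ)/def2-SVP in the gas phase, energies are told in free energy (low modes after Grimme, 1 atm) and a barrier is measured from the reactant at its lowest located minimum, save where something else is named. The closure of the ring has a barrier of 4.1 kcal/mol in free energy (low modes after Grimme, 1 atm) above the reactant at its lowest located minimum at ωB97M-V/def2-TZVP//B3LYP-D3(BJ)/def2-SVP in the gas phase. The step ends with a reaction energy that comes to -39.7 kcal/mol in free energy (low modes after Grimme, 1 atm) between the reactant and the product, each at its lowest located minimum at ωB97M-V/def2-TZVP//B3LYP-D3(BJ)/def2-SVP in the gas phase.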